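`CO[C:3]1=[C:5](C)[CH2:6][S:7](=O)(=O)[CH2:2]1>>CO[C:3]([C:5](C)=[CH2:6])=[CH2:2].O=[S:7]=O`

`COC(=O)O[C:3]1=[C:5](C)[CH2:6][S:7](=O)(=O)[CH2:2]1>>COC(=O)O[C:3]([C:5](C)=[CH2:6])=[CH2:2].O=[S:7]=O`

Each of the two reactions drawn here, read from left to right, is a cheletropic loss of sulfur dioxide from a 3-sulfolene to a diene.

Same core in the methoxy member and the methoxycarbonyloxy member: a five-membered ring of one sulfur and four carbons, with two oxo oxygens on the sulfur. Going round the ring: S7, C2, C3, C5, C6, then back to S7. The ring double bond is C3-C5, a methyl group sits on C5, and C2 and C6 are the two methylene carbons flanking the sulfur. In both members C6-S7 and C2-S7 break, and no new pair of atoms gets joined. Within the carbon chain, C5-C3 drops to a single bond, C6-C5 rises to a double bond, and C3-C2 rises to a double bond too. The one thing changed is the group on C3, bound through its oxygen in both: methoxy in the methoxy member, methoxycarbonyloxy in the methoxycarbonyloxy member. C3 is in neither breaking bond. It is next to C2, which loses its bond to sulfur, and two bonds away from C6. Products: sulfur dioxide from both members, plus an open-chain diene with its double bonds at C3-C2 and C6-C5, the methyl group on C5 and the member's group still on C3.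

Each structure is the one optimised at B3LYP-D3(BJ)/def2-SVP, whatever the level of its energy; the numbers compared are electronic energies in the gas phase; a barrier means, for both members, the height above the reactant at its lowest located minimum; at 1.0 kcal/mol or less a gap counts as too close to call.

At B3LYP/def2-SVP the barrier is 18.1 kcal/mol for the methoxy member and 21.3 kcal/mol for the methoxycarbonyloxy member; the methoxy member's is the lower by 3.2 kcal/mol.

The methoxy member's barrier stands at 17.9 kcal/mol and the methoxycarbonyloxy member's at 21.3 kcal/mol at B3LYP-D3(BJ)/def2-SVP: the two lie 3.4 kcal/mol apart, and the methoxy member has the lower barrier.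

From B3LYP/def2-SVP to B3LYP-D3(BJ)/def2-SVP the methoxy member's barrier moves by -0.2 kcal/mol and the methoxycarbonyloxy member's by 0.0 kcal/mol; the methoxycarbonyloxy member's barrier less the methoxy member's makes a gap of +3.2 kcal/mol before the change and of +3.4 kcal/mol after, a move of 0.2 kcal/mol.

Over 438 counted pairs, made of 294 reactions of this class, 0.6 kcal/mol is the median size of a barrier's move and 0.5 kcal/mol that of a gap's; eight of ten gaps move by 1.1 kcal/mol or less; counted over the 287 pairs whose gap is called at B3LYP/def2-SVP: the same order at B3LYP-D3(BJ)/def2-SVP in 233, the other order in none, too close to call in 54; this pair is among those counted.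

Where a further pair of the class comes in, carry the gap over from B3LYP/def2-SVP to B3LYP-D3(BJ)/def2-SVP unchanged and allow 1.1 kcal/mol, which covers eight cases of ten; against a gap's 0.5 kcal/mol, a barrier's own median move is 0.6 kcal/mol: more, but not twice as much; these numbers are on the change of level alone, not on how true either level is.

The gap of this pair moves by 0.2 kcal/mol, which lies within the 1.1 kcal/mol that covers eight cases of ten; the order of the two holds, with the methoxy member the lower at B3LYP/def2-SVP as at B3LYP-D3(BJ)/def2-SVP.

How often such an estimate holds was counted on some computed cases of the class; for further cases it may hold less often.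

The barriers are better taken from ωB97M-V/def2-TZVP, which on the same geometries gives 35.5 kcal/mol for the methoxycarbonyloxy member and 31.4 kcal/mol for the methoxy member.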